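I start at the far end of the drawing. `O=C(CSc1cc[c:1]([NH:3][C:2]([C:4](Cl)(Cl)Cl)=[O:6])cc1)Nc1ccc(Cl)cn1` There sits a pyridine ring with a chlorine on it. The ring carbon beside the ring nitrogen holds an amide nitrogen with its hydrogen. I walk on through that amide carbonyl, then a methylene group, then a sulfur. The sulfur sits on a benzene ring. Opposite the sulfur, ring carbon C1 holds N3, and there I stop. N3 carries H3 and C2. C2 carries O6 and C4, and C4 bears the chlorines of a trichloromethyl group. No bond forms or breaks: this is a rotation around the carbon-nitrogen bond of an N-aryl amide. The moving bond is C2-N3. On the N3 end I see the benzene ring, through C1, and H3. On the C2 end I see O6 and the trichloromethyl group. Behind both geometries and energies stands OrbMol v2 (a neural network potential). I have questions now. Which group faces O6 at each stage? Does N3 keep its bonds in one plane on the way? How far does the axis bond stretch at the top? Does the carbonyl feel it? Do the neighbouring bonds stay still? What does the whole turn cost?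

I take the sides first. C1 and H3 trade places: C1 is on the side of O6 before the turn, H3 after the turn. The torsion angle O6-C2-N3-H3 goes from about -170° through 59° at the transition state to about 0°. At the transition state the torsion angle O6-C2-N3-C1 comes to -70°; it is about -5° before the turn and about 180° after the turn. At the saddle point C1 and H3 straddle the carbonyl plane and lean toward O6. Now I look at N3. The sum of the three bond angles at N3 moves from 359° through about 340° at the transition state to 360°. Then I read the bonds around C2. C2-N3 passes from 1.35 Å before the turn to 1.43 Å at the saddle point and to 1.36 Å after the turn. C2-O6 moves from 1.21 Å through 1.19 Å in the transition structure to 1.21 Å. Before the turn C2-C4 is 1.56 Å, at the transition state 1.55 Å, after the turn 1.56 Å. The neighbours are next. C1-N3 turns as well on the way, and a turn about C2-C4 comes with the motion. I turn to the energies last. Barriers count from the starting form, as gas-phase electronic energy. The forward step costs a 16.7 kcal/mol barrier. The path was traced from one initial conformer. The end lies 7.8 kcal/mol above the start. OrbMol v2 was trained to match ωB97M-V/def2-TZVPD. I also read 8.9 kcal/mol for the reverse step. Only one of the two paths over the top was followed.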